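Which bonds change in `C[C:1](=[S:3])[O:5][c:4]1cccc(-c2ccoc2)c1>>C[C:1]([S:3][c:4]1cccc(-c2ccoc2)c1)=[O:5]`, and what barrier does this step have?

C4-S3 has to be made and C4-O5 has to be broken. The step drawn here, read from left to right, is a 1,3 shift of an aryl group from oxygen to sulfur in O-aryl thiono compounds.

Start at the reactant. C1 is a carbon with three neighbours: a methyl group, S3 through a double bond, and O5 through a single bond. S3 is a terminal atom, and C1 is its one neighbour. O5 links two carbons, C1 on one side and C4 on the other. C4 belongs to a benzene ring: it has two ring carbons as neighbours, O5 as its third partner, and it carries no hydrogen. S3 and C4 have no bond between them in the reactant, and the path from one to the other runs through C1 and O5.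

The benzene ring has a second substituent, a furan ring, at the position meta to C4. This five-membered ring holds one oxygen and is attached through a carbon that is one atom removed from that oxygen.

The product is a thioester. C4 now bears S3, and S3 links C4 to C1. O5 is the terminal atom on C1: O5-C1 rises to a double bond, and C1-S3 drops to a single bond.

Barriers from the reactant at its lowest located minimum, in electronic energy, in the gas phase, on geometries optimised at B3LYP-D3(BJ)/def2-SVP. Between M06-2X/def2-TZVP and ωB97M-V/def2-TZVP this step's barrier moves by -2.7 kcal/mol: from 46.6 kcal/mol to 43.9 kcal/mol. Eight of ten of the 253 steps of its class computed alike show a move between -2.8 kcal/mol and -2.4 kcal/mol, with a median of -2.6 kcal/mol: this step lies inside that span. For a next step computed alike, put the ωB97M-V/def2-TZVP barrier at the M06-2X/def2-TZVP barrier plus the class's median, allowance 0.2 kcal/mol: no fewer than eight of ten counted steps lay within the allowance. Taken as it is, this step's barrier at M06-2X/def2-TZVP misses the one at ωB97M-V/def2-TZVP by 2.7 kcal/mol; the class's median added gives a sum of 44.0 kcal/mol, 0.1 kcal/mol away: within the allowance. This step belongs to the 253 steps counted.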